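The nitrone `CC(=O)/[CH:2]=[N+:9](/C)[O-:7]` carries an acetyl group on C2 and a methyl group on N9, and O7 is bonded to N9. The alkene `CO/[CH:3]=[CH:4]/C#N` carries a methoxy group on C3 and a cyano group on C4. Each alkene carbon can bond to either end of the nitrone. One mode, drawn as `CC(=O)/[CH:2]=[N+:9](/C)[O-:7].CO/[CH:3]=[CH:4]/C#N>>CO[C@@H:3]1[O:7][N:9](C)[C@H:2](C(C)=O)[C@H:4]1C#N`, forms C2-C4 and O7-C3, with the cyano-bearing carbon bonded to C2. The other mode, which gives `CO[C@H:3]1[C@H:4](C#N)[O:7][N:9](C)[C@H:2]1C(C)=O` on its endo path, forms C2-C3 and O7-C4, with the cyano-bearing carbon bonded to O7. On every path C2-N9 and C3-C4 each drop to a single bond, and the product holds a ring of five atoms. Each mode has an endo and an exo form: endo has the cyano group pointing to the side of N9, the dipole's middle atom, and exo has it pointing away. Four paths result: the endo cyano-bearing carbon at carbon path, the endo cyano-bearing carbon at oxygen path, the exo cyano-bearing carbon at oxygen path and the exo cyano-bearing carbon at carbon path.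

The forecaster reasoned that the methoxy group would push electron density onto C4 and that the cyano group would leave C3 electrophilic. The forecaster judged that the nitrone would be electron-poor at C2 and nucleophilic at O7. The forecaster reasoned that the matched pairing would join O7 to C3 and C2 to C4. It reasoned that this pairing would also place the methoxy-bearing carbon next to the ring oxygen and that this arrangement would stabilise the forming bond. The forecaster expected that the opposite pairing would have clearly greater barriers. Within the matched pairing the endo path would lie slightly below the exo path. Within the opposite pairing the exo path would lie below the endo path.

Energies are given in electronic energy at ωB97M-V/def2-TZVP//B3LYP-D3(BJ)/def2-SVP in the gas phase and a barrier is counted from the separated molecules, unless something else is named. Concerning the four barriers, the blind forecast that the barriers would rise in the order the endo cyano-bearing carbon at carbon path, the exo cyano-bearing carbon at carbon path, the exo cyano-bearing carbon at oxygen path and the endo cyano-bearing carbon at oxygen path holds: in rising order of the barrier in electronic energy above the separated molecules at ωB97M-V/def2-TZVP//B3LYP-D3(BJ)/def2-SVP in the gas phase: the endo cyano-bearing carbon at carbon path, 9.3 kcal/mol; the exo cyano-bearing carbon at carbon path, 13.1 kcal/mol; the exo cyano-bearing carbon at oxygen path, 17.0 kcal/mol; the endo cyano-bearing carbon at oxygen path, 19.0 kcal/mol. Within the two paths with the cyano-bearing carbon at carbon, the barrier in electronic energy above the separated molecules at ωB97M-V/def2-TZVP//B3LYP-D3(BJ)/def2-SVP in the gas phase of the exo cyano-bearing carbon at carbon path lies 3.8 kcal/mol above that of the endo cyano-bearing carbon at carbon path. On that comparison, the endo cyano-bearing carbon at carbon path is favoured over the exo cyano-bearing carbon at carbon path, of the paths computed. Across regiochemistry, the barrier in electronic energy above the separated molecules at ωB97M-V/def2-TZVP//B3LYP-D3(BJ)/def2-SVP in the gas phase of the exo cyano-bearing carbon at oxygen path lies 7.7 kcal/mol above that of the endo cyano-bearing carbon at carbon path. The series as a whole covers a range of 9.7 kcal/mol between the lowest and the highest value of the barrier in electronic energy above the separated molecules at ωB97M-V/def2-TZVP//B3LYP-D3(BJ)/def2-SVP in the gas phase in the series.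

What sets these four transition states apart? Charges are IAO charges and bond orders are Wiberg bond orders in the IAO basis, at B3LYP-D3(BJ)/def2-SVP. The transition state is central in all four paths. The state of the forming bonds comes next: on average the two forming bonds stand at 41% of their change in bond order at the transition state of the endo cyano-bearing carbon at carbon path, and on average the two forming bonds stand at 41% of their change in bond order at the transition state of the exo cyano-bearing carbon at carbon path. Likewise, on average the two forming bonds stand at 44% of their change in bond order at the transition state of the exo cyano-bearing carbon at oxygen path, and on average the two forming bonds stand at 46% of their change in bond order at the transition state of the endo cyano-bearing carbon at oxygen path. The balance between the two forming bonds appears as a synchronicity of 0.98 at the transition state of the endo cyano-bearing carbon at carbon path and a synchronicity of 0.95 at the transition state of the exo cyano-bearing carbon at carbon path. The two paths with the cyano-bearing carbon at oxygen show a synchronicity of 0.92 at the transition state of the endo cyano-bearing carbon at oxygen path and a synchronicity of 0.84 at the transition state of the exo cyano-bearing carbon at oxygen path. At the transition state of the endo cyano-bearing carbon at carbon path, O7-C3 and C2-C4 are about equally far along, and at the transition state of the exo cyano-bearing carbon at carbon path, O7-C3 and C2-C4 are about equally far along.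

The charges on the two ends of the nitrone can be set side by side. The optimised structures show O7 with a charge of -0.44 e at the transition state of the endo cyano-bearing carbon at carbon path and O7 with a charge of -0.43 e at the transition state of the exo cyano-bearing carbon at carbon path. The two paths with the cyano-bearing carbon at oxygen have O7 with a charge of -0.38 e at the transition state of the exo cyano-bearing carbon at oxygen path and O7 with a charge of -0.36 e at the transition state of the endo cyano-bearing carbon at oxygen path. As for the other end of the nitrone, in rising order of the charge on C2 at the transition state: the endo cyano-bearing carbon at oxygen path, -0.12 e, and the exo cyano-bearing carbon at oxygen path, -0.10 e, about the same; the endo cyano-bearing carbon at carbon path, -0.06 e, and the exo cyano-bearing carbon at carbon path, -0.06 e, about the same. Does the charge on C2 at the transition state go along with the barrier here?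

Among the four paths, in every pair that differs in both, the lower barrier in electronic energy above the separated molecules at ωB97M-V/def2-TZVP//B3LYP-D3(BJ)/def2-SVP in the gas phase goes with the less negative charge on C2 at the transition state; in two further pairs the barrier differs though that charge does not. And the charge on O7 at the transition state, beside the barrier?

Among the four paths, in every pair that differs in both, the lower barrier in electronic energy above the separated molecules at ωB97M-V/def2-TZVP//B3LYP-D3(BJ)/def2-SVP in the gas phase goes with the more negative charge on O7 at the transition state; in two further pairs the barrier differs though that charge does not. Now the reaction energies. In rising order of the reaction energy in electronic energy between the separate, relaxed molecules of the two sides at ωB97M-V/def2-TZVP//B3LYP-D3(BJ)/def2-SVP in the gas phase: the endo cyano-bearing carbon at carbon path, -32.6 kcal/mol; the exo cyano-bearing carbon at carbon path, -30.0 kcal/mol; the exo cyano-bearing carbon at oxygen path, -22.9 kcal/mol, and the endo cyano-bearing carbon at oxygen path, -22.0 kcal/mol, about the same. Does the reaction energy go along with the barrier here?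

Among the four paths, in every pair that differs in both, the lower barrier in electronic energy above the separated molecules at ωB97M-V/def2-TZVP//B3LYP-D3(BJ)/def2-SVP in the gas phase goes with the lower reaction energy between the separate, relaxed molecules of the two sides; in one further pair the barrier differs though the reaction energy does not.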